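In `CN=[C:4]=[N:9]C.[O:3]=[CH:6][OH:8]>>C/N=[C:4](/[NH:9]C)[O:3][CH:6]=[O:8]`, the bonds to be made are N9-H8 and C4-O3, and the bond to be broken is O8-H8. As drawn, from left to right, this step is an addition of a carboxylic acid to a carbodiimide over a ring of six, giving the O-acylisourea. The carbodiimide `CN=[C:4]=[N:9]C` has its central carbon C4 between two nitrogens, one of them N9, with a double bond to each, and each nitrogen carries a methyl group. The acid `[O:3]=[CH:6][OH:8]` is formic acid: C6 carries one hydrogen, a double bond to O3 and a single bond to O8, and O8 carries H8. H8 passes from O8 to N9, and O3 binds to C4. N9-C4 drops to a single bond, O3-C6 drops to a single bond, and C6-O8 rises to a double bond. In the product `C/N=[C:4](/[NH:9]C)[O:3][CH:6]=[O:8]`, C4 carries O3, N9 and the second nitrogen, and N9 carries the former H8 and its methyl group. The geometries are those optimised in the gas phase, and a solvent model enters by single-point energies on them; the zero of every barrier is the separated molecules; every barrier here is an electronic energy at B3LYP-D3(BJ)/def2-SVP. This step's barrier stands at 2.9 kcal/mol in a conductor-like polarizable continuum model of acetonitrile and at 4.0 kcal/mol in the SMD (solvation model based on density) continuum model of acetonitrile, a shift of +1.1 kcal/mol with the change of model. Among the steps counted for the class, 47 in all, the shifts centre on a median of +0.9 kcal/mol, with eight of ten inside +0.6 kcal/mol to +1.2 kcal/mol; this step, itself counted, lies within that span. As for a further step of this class, the class's rule gives that step's barrier in the SMD model of acetonitrile as the one in the conductor-like model of acetonitrile plus 0.9 kcal/mol; the margin on that is 0.3 kcal/mol (so far does the span reach from its median); the margin speaks of the shift alone and leaves open whether either model is right. Carried out on this step, the rule gives 2.9 kcal/mol plus 0.9 kcal/mol, that is 3.8 kcal/mol, and the calculation in the SMD model of acetonitrile has 4.0 kcal/mol; the gap, 0.2 kcal/mol, lies inside the margin; the barrier in the conductor-like model of acetonitrile, left as it is, lies 1.1 kcal/mol from the value computed in the SMD model of acetonitrile. For steps of this kind the more reliable ωB97M-V/def2-TZVP puts the gas-phase barrier about 6 kcal/mol higher than B3LYP-D3(BJ)/def2-SVP does.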